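What the forecaster could see was the pair of drawn structures, `COC1C[N:7]([CH3:4])C1` on one side and `COC1C[NH+:7]([CH2-:4])C1` on the other, and the list of bonds that must change. The reactant is a four-membered ring amine whose nitrogen N7 carries a methyl group, with a methoxy group on the ring carbon opposite the nitrogen. In the product the hydrogen H4 has left the methyl carbon C4 and sits on N7, which now bears a formal positive charge, while C4 bears a formal negative one. Only two bonds take part: C4-H4 breaks and N7-H4 forms. C4 and N7 are themselves bonded, so the reacting atoms close a ring of three atoms at the transition state.

From these structures the forecaster reasoned as follows. The product should lie very high above the amine, since the negative carbon would find no support other than the positive nitrogen next to it, and the methoxy group and the ring were expected to act as remote spectators. On top of that cost the forecaster expected a further price for holding the hydrogen in a bridge between two directly bonded atoms, so that the barrier should stand clearly above the reaction energy. For a step so costly the transition state was expected to look like the product: the bond from carbon to hydrogen should already be much stretched, the bond from nitrogen to hydrogen should be close to its final length but still somewhat beyond it, and the hydrogen should therefore sit closer to nitrogen than to carbon.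

The calculation was done at B3LYP-D3(BJ)/def2-SVP in the gas phase. At this level the path runs in one stage, and the saddle point carries a single imaginary frequency of 1552i cm-1. Its geometry shows N7-H4 at 1.14 Å and C4-H4 at 1.44 Å at the transition state. For reference, the ends of the path give C4-H4 measuring 1.10 Å at the reactant end of the path and N7-H4 measuring 1.02 Å at the product end of the path. On the bond orders, the Wiberg bond order (IAO basis) of C4-H4 at the transition state, 0.33, is smaller than that of N7-H4, 0.55. The charges at this point include an IAO charge of -0.59 e on C4 at the transition state and an IAO charge of 0.31 e on H4. As for the energies, this level of theory gives a barrier of 81.5 kcal/mol in electronic energy above the minimum at the reactant end of the path, alongside a reaction energy of 60.2 kcal/mol in electronic energy.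

The guesses can now be taken one at a time. On the forming bond, the blind forecast of 1.28 Å for N7-H4 at the transition state came out 0.14 Å too long, which counts as a hit. On the breaking bond, the forecast of 1.40 Å for C4-H4 came out 0.04 Å too short, which counts as a hit. On the character of the saddle point, the blind forecast that the transition state would be late holds: the transition state is late. On the energy, the blind forecast of 72.0 kcal/mol for the barrier in electronic energy above the minimum at the reactant end of the path came out 9.5 kcal/mol too low.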